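`C/[N:8]=[N+:2](\C)[N-:6]C(=O)C(F)(F)F.N#CC[CH:1]=[CH2:9]>>C[N:8]1[N:2](C)[N:6](C(=O)C(F)(F)F)[CH2:9][C@H:1]1CC#N`

`COC(=O)[N-:6]/[N+:2](C)=[N:8]/C.N#CC[CH:1]=[CH2:9]>>COC(=O)[N:6]1[N:2](C)[N:8](C)[C@@H:1](CC#N)[CH2:9]1`

The two reactions drawn here belong to one class: read from left to right, each is a 1,3-dipolar cycloaddition of an azimine to an alkene.

Same in both reactions: the alkene partner, the three-nitrogen chain of the dipole and its two methyl groups. The alkene is terminal: C9 is its bare methylene end, and C1 is the inner carbon, carrying a cyanomethyl group, a methylene joined to a cyano group. The azimine is the chain N8, N2, N6. As drawn, N8 carries a methyl group and is double-bonded to N2. N2 has the formal positive charge and a second methyl group. N6 has the formal negative charge and the one group that differs.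

Two bonds form in each reaction: N8-C1 and N6-C9. No bond breaks as drawn. N8-N2 drops to a single bond, and C1-C9 drops to a single bond.

The change is directly on N6, a reacting atom that gains a bond. In the trifluoroacetyl member, N6 is bonded to a carbonyl carbon that bears a trifluoromethyl group. In the methoxycarbonyl member, N6 is bonded to a carbonyl carbon that bears a methoxy group.

Each product is a neutral, saturated five-membered ring of three adjacent nitrogens and two carbons. In the ring, N6 keeps its group and is bonded to C9, while N8 is bonded to C1, which keeps the cyanomethyl group.

Each structure is optimised at B3LYP-D3(BJ)/def2-SVP, and the harmonic frequencies are computed on it at the same level; two barriers that lie 1.0 kcal/mol or less apart count as too close to call; every barrier below is computed at B3LYP-D3(BJ)/def2-SVP in the gas phase; the zero of both barriers is the separated molecules; 298.15 K and 1 atm, ideal gas, are the conditions of the free energies; from two separated molecules a barrier in free energy also counts the free motion that is lost when the two move as one at the saddle point, which the electronic energy leaves out. Each member's transition state is the endo one; the exo paths are not compared here.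

In electronic energy one finds a barrier of 4.5 kcal/mol for the trifluoroacetyl member and of 3.9 kcal/mol for the methoxycarbonyl member: 0.6 kcal/mol apart, and so too close to call.

In free energy the barrier is 21.0 kcal/mol for the trifluoroacetyl member and 19.2 kcal/mol for the methoxycarbonyl member; between the two lies a gap of 1.8 kcal/mol, the methoxycarbonyl member being the lower.

The barriers move by +16.5 kcal/mol for the trifluoroacetyl member and by +15.3 kcal/mol for the methoxycarbonyl member between electronic energy and free energy: the gap (the methoxycarbonyl member's barrier less the trifluoroacetyl member's) goes from -0.6 kcal/mol to -1.8 kcal/mol and so moves by 1.2 kcal/mol.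

For the 189 pairs counted in this class, which 162 reactions make up, by size, the median move is 15.6 kcal/mol for a barrier and 0.5 kcal/mol for a gap, and eight gaps of ten move by 1.0 kcal/mol or less; of the 117 pairs whose gap is called in electronic energy, the order in free energy is the same in 98, the reverse in none and too close to call in 19; this pair is one of those counted.

Turning to a further pair of the class, the gap in electronic energy stands for the gap in free energy, give or take 1.0 kcal/mol in eight cases of ten; a single barrier is another matter: its median move, 15.6 kcal/mol, is at least twice the gap's, 0.5 kcal/mol; what is counted is what the change of the kind of energy does to a pair's gap, not the error of the harmonic treatment.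

This pair's gap moves by 1.2 kcal/mol, beyond the allowance of 1.0 kcal/mol; the order of the two is too close to call in electronic energy and called in free energy, with the methoxycarbonyl member the lower.

How often such an estimate holds was counted on some computed cases of the class; for further cases it may hold less often.

Outside that comparison, on the same geometries, the more reliable ωB97M-V/def2-TZVP gives electronic barriers of 14.0 kcal/mol for the trifluoroacetyl member and 12.0 kcal/mol for the methoxycarbonyl member. By those values the methoxycarbonyl member has the lower barrier.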